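`c1ccc([N-:5][N+:8]#[CH:1])cc1.CO[CH:9]=[CH2:3]>>CO[C@@H:9]1[CH:1]=[N:8][N:5](c2ccccc2)[CH2:3]1`

`c1ccc([N-:5][N+:8]#[CH:1])cc1.C[CH:9]=[CH2:3]>>C[C@H:9]1[CH:1]=[N:8][N:5](c2ccccc2)[CH2:3]1`

The two reactions shown share their class: either one, taken from left to right as drawn, is a 1,3-dipolar cycloaddition of a nitrile imine to an alkene.

One group separates the two structures: the methoxy member carries a methoxy group on C9 where the methyl member carries a methyl group. On the left-hand side of each reaction stand two molecules. One is common to both: a chain of C1, N8 and N5, with a hydrogen on C1, a phenyl ring on N5, a positive formal charge on N8 and a negative one on N5. The other is an alkene, C9 double-bonded to the methylene end C3, and C9 also holds a hydrogen and the changed group. On the right-hand side stands one molecule, a five-membered ring of C1, N8, N5, C3 and C9, with both formal charges gone. The ring has two bonds that the left-hand side lacks: C1-C9 and N5-C3. C1-N8, a triple bond on the left, is a double bond on the right, and C9-C3 drops to a single bond. In both members the group stands directly on C9, an atom whose bonds change, on each side: on an alkene carbon at the left, on a ring carbon at the right, bonded there to C1 and C3.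

Reaction energies are ranked with their signs, the more negative being the lower, and not ranked at 1.0 kcal/mol or less apart; for both members the reaction energy is taken between the separate, relaxed molecules of the two sides, right-hand side less left-hand side; what is compared throughout is the electronic reaction energy in the gas phase; the same structures, those optimised at B3LYP-D3(BJ)/def2-SVP, are used at both levels. At B3LYP-D3(BJ)/def2-SVP, -58.6 kcal/mol is computed as the reaction energy of the methoxy member, -63.7 kcal/mol as that of the methyl member; the difference comes to 5.1 kcal/mol, and the lower value belongs to the methyl member. At B3LYP-D3(BJ)/def2-TZVP the reaction energy of the methoxy member is -52.3 kcal/mol and that of the methyl member -56.9 kcal/mol; the difference comes to 4.6 kcal/mol, and the lower value belongs to the methyl member. The difference, the methyl member's reaction energy less the methoxy member's, is what a formal exchange would cost or give: the methyl member's reaction forwards together with the methoxy member's backwards. On going from B3LYP-D3(BJ)/def2-SVP to B3LYP-D3(BJ)/def2-TZVP the reaction energy of the methoxy member shifts by +6.3 kcal/mol, the one of the methyl member by +6.8 kcal/mol; that takes the difference from -5.1 kcal/mol to -4.6 kcal/mol: a change of 0.5 kcal/mol. Within the class (149 counted pairs from 178 reactions), by size, reaction energies shift by 6.9 kcal/mol in the median and differences change by 0.4 kcal/mol; eight in ten differences change by no more than 1.1 kcal/mol; 101 pairs can be ranked at B3LYP-D3(BJ)/def2-SVP, and at B3LYP-D3(BJ)/def2-TZVP the ranking is unchanged in 89, reversed in 1 and lost, as too close, in 11; that count includes this pair. For one more pair from the class, no correction is applied: the difference at B3LYP-D3(BJ)/def2-SVP is taken over at B3LYP-D3(BJ)/def2-TZVP, and eight times out of ten that misses by 1.1 kcal/mol or less; of the 101 ranked pairs the ranking survives in 89; single reaction energies are shifted at least twice as much, 6.9 kcal/mol against 0.4 kcal/mol in the median; the accuracy of either level is not what these counts test. The rule, applied to this pair, misses by 0.5 kcal/mol, within the 1.1 kcal/mol allowed; and the methyl member keeps the lower reaction energy from B3LYP-D3(BJ)/def2-SVP to B3LYP-D3(BJ)/def2-TZVP.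

How often such an estimate holds was counted on some computed cases of the class; for further cases it may hold less often.

On the same geometries the more reliable ωB97M-V/def2-TZVP gives reaction energies of -63.4 kcal/mol for the methoxy member and -67.8 kcal/mol for the methyl member.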